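The bonds to be made and broken can be read off the labelled reaction `C[S@@:1]([CH2:6][CH:8]=[CH2:7])=[N:9]S(=O)(=O)C1OCCO1>>C[S:1][N:9](S(=O)(=O)C1OCCO1)[CH2:7][CH:8]=[CH2:6]`: C7-N9 forms and C6-S1 breaks. As drawn, from left to right, this step is a [2,3] rearrangement of an allyl sulfilimine to an N-allyl sulfenamide. In the reactant, C6 is the methylene carbon on S1, and C7 is the terminal methylene carbon of the double bond. In the product, C7 is the methylene carbon on N9, and C6 is the terminal one. C7-C8 and S1-N9 each drop to a single bond and C8-C6 rises to a double bond. The methyl group stays on S1, and the sulfonyl group, with its five-membered ring holding two oxygen atoms, stays on N9. The saddle point and the minima on both sides were optimised at B3LYP-D3(BJ)/def2-SVP in the gas phase, and every other level here is a single point on those optimised structures. How high is the barrier at each level? What reaction energy does each level give?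

Unless something else is named, barriers are counted from the reactant at its lowest located minimum and given in electronic energy, in the gas phase, at B3LYP-D3(BJ)/def2-SVP. The geometry's own level gives a 10.1 kcal/mol barrier at B3LYP-D3(BJ)/def2-SVP in the gas phase, in electronic energy, above the reactant at its lowest located minimum. A single point then yields a 14.1 kcal/mol barrier at B3LYP/6-31G(d)//B3LYP-D3(BJ)/def2-SVP in the gas phase, in electronic energy, above the reactant at its lowest located minimum. Next comes a 15.7 kcal/mol barrier at B3LYP-D3(BJ)/def2-TZVP//B3LYP-D3(BJ)/def2-SVP in the gas phase, in electronic energy, above the reactant at its lowest located minimum. Another functional gives a 17.6 kcal/mol barrier at M06-2X/6-311+G(d,p)//B3LYP-D3(BJ)/def2-SVP in the gas phase, in electronic energy, above the reactant at its lowest located minimum. The last functional appears with two basis sets, and the calculation has a 17.6 kcal/mol barrier at ωB97X-D/def2-SVP//B3LYP-D3(BJ)/def2-SVP in the gas phase, in electronic energy, above the reactant at its lowest located minimum. With its other basis set, the result is an 18.7 kcal/mol barrier at ωB97X-D/6-311+G(d,p)//B3LYP-D3(BJ)/def2-SVP in the gas phase, in electronic energy, above the reactant at its lowest located minimum.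

Now the reaction energies, taken in the same order of levels. The geometry's own level gives a reaction energy of -26.4 kcal/mol at B3LYP-D3(BJ)/def2-SVP in the gas phase, in electronic energy, between the reactant and the product, each at its lowest located minimum. The next two levels give a reaction energy of -24.2 kcal/mol at B3LYP/6-31G(d)//B3LYP-D3(BJ)/def2-SVP in the gas phase, in electronic energy, between the reactant and the product, each at its lowest located minimum and a reaction energy of -15.4 kcal/mol at B3LYP-D3(BJ)/def2-TZVP//B3LYP-D3(BJ)/def2-SVP in the gas phase, in electronic energy, between the reactant and the product, each at its lowest located minimum. Then comes a reaction energy of -24.5 kcal/mol at M06-2X/6-311+G(d,p)//B3LYP-D3(BJ)/def2-SVP in the gas phase, in electronic energy, between the reactant and the product, each at its lowest located minimum. The final pair consists of a reaction energy of -28.1 kcal/mol at ωB97X-D/def2-SVP//B3LYP-D3(BJ)/def2-SVP in the gas phase, in electronic energy, between the reactant and the product, each at its lowest located minimum and a reaction energy of -24.2 kcal/mol at ωB97X-D/6-311+G(d,p)//B3LYP-D3(BJ)/def2-SVP in the gas phase, in electronic energy, between the reactant and the product, each at its lowest located minimum.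

Each barrier can now be set against the one at the geometry's own level. From B3LYP-D3(BJ)/def2-SVP to B3LYP/6-31G(d)//B3LYP-D3(BJ)/def2-SVP the barrier, counted from the reactant at its lowest located minimum, rises by 4.0 kcal/mol; both barriers are in electronic energy in the gas phase. Next, from B3LYP-D3(BJ)/def2-SVP to B3LYP-D3(BJ)/def2-TZVP//B3LYP-D3(BJ)/def2-SVP the barrier, counted from the reactant at its lowest located minimum, rises by 5.6 kcal/mol; both barriers are in electronic energy in the gas phase. With the third level, from B3LYP-D3(BJ)/def2-SVP to M06-2X/6-311+G(d,p)//B3LYP-D3(BJ)/def2-SVP the barrier, counted from the reactant at its lowest located minimum, rises by 7.5 kcal/mol; both barriers are in electronic energy in the gas phase. For the fourth, from B3LYP-D3(BJ)/def2-SVP to ωB97X-D/def2-SVP//B3LYP-D3(BJ)/def2-SVP the barrier, counted from the reactant at its lowest located minimum, rises by 7.5 kcal/mol; both barriers are in electronic energy in the gas phase. Finally, from B3LYP-D3(BJ)/def2-SVP to ωB97X-D/6-311+G(d,p)//B3LYP-D3(BJ)/def2-SVP the barrier, counted from the reactant at its lowest located minimum, rises by 8.6 kcal/mol; both barriers are in electronic energy in the gas phase. Outside that comparison, for steps much like this one the more reliable ωB97M-V/def2-TZVP puts the reaction energy about 7 kcal/mol higher than ωB97X-D/6-311+G(d,p) does, which would make it about -17 kcal/mol for this step. ωB97M-V/def2-TZVP also gives this step a barrier of 23.9 kcal/mol.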